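What is the barrier of the step `Fc1ccccc1-[c:2]1nc[cH:8][n:3][n:1]1.C1CC1[C:5]#[CH:4]>>Fc1ccccc1-[c:2]1nc[cH:8][c:5](C2CC2)[cH:4]1.[N:3]#[N:1]`, and what does that number depend on?

Two bonds must form, C2-C4 and C8-C5, and two must break, C2-N1 and N3-C8. The ring of `Fc1ccccc1-[c:2]1nc[cH:8][n:3][n:1]1` carries the fluorophenyl group on C2 and holds N1 bonded to N3. The partner `[CH:4]#[C:5]C1CC1` brings C4, which bears hydrogen, and C5, which bears the cyclopropyl group. C4 and C5 take the places of N1 and N3 in the ring of `Fc1ccccc1-[c:2]1[cH:4][c:5](C2CC2)[cH:8]cn1`, and N1 and N3 leave as `[N:3]#[N:1]`. In the drawing, C4-C5 starts as a triple bond and ends as a ring bond, while N1-N3 starts as a ring bond and ends as a triple bond.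

Two questions arise from these structures. Do the new bonds and the loss of dinitrogen belong to one step or to several? How high is the saddle point, and from which zero is it counted?

The step drawn here, read from left to right, is a Diels-Alder reaction of a triazine or pyridazine with an alkyne in which dinitrogen leaves in the same kinetic step. From the saddle point the path followed at this level leads down to the aromatic ring and dinitrogen; at the bicyclic adduct's geometry, far below the saddle point, it crosses a nearly flat shelf, falling only a little, without stopping at a minimum: on this path cycloaddition and loss of dinitrogen are one step.

The height comes next, and it needs a convention: energies are given in electronic energy at ωB97M-V/def2-TZVP//B3LYP-D3(BJ)/def2-SVP in the gas phase and a barrier is counted from the separated molecules, unless something else is named. The calculation gives a barrier that comes to 21.5 kcal/mol above the separated molecules, in electronic energy at ωB97M-V/def2-TZVP//B3LYP-D3(BJ)/def2-SVP in the gas phase. That is one number for one saddle point. Its starting point, its level and its medium can each be changed in turn.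

From where is the barrier counted? The separated molecules are one zero, and the complex that the two partners form is the other. Taken from the second zero, the same saddle point has a barrier that comes to 27.8 kcal/mol above the complex of the two partners, in electronic energy at ωB97M-V/def2-TZVP//B3LYP-D3(BJ)/def2-SVP in the gas phase. The gap between the two zeros also has a number at the level that produced the geometries. Counted from the complex of the two partners the barrier in electronic energy at B3LYP-D3(BJ)/def2-SVP in the gas phase is 7.4 kcal/mol higher than counted from the separated molecules. Keep basis-set superposition in mind: with a double-zeta basis, partners that sit close use each other's basis functions, so the complex and the saddle point both come out a few kcal/mol too low relative to the separated molecules.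

How does the number move with the level of theory? Keeping the structures of the saddle point and of the minima on both sides as B3LYP-D3(BJ)/def2-SVP gave them, the barrier in electronic energy above the separated molecules in the gas phase is 19.3 kcal/mol at B3LYP-D3(BJ)/def2-SVP, 20.5 kcal/mol at M06-2X/6-311+G(d,p), 16.0 kcal/mol at PBE0-D3(BJ)/def2-SVP, 22.8 kcal/mol at ωB97X-D/6-311+G(d,p) and 21.5 kcal/mol at ωB97M-V/def2-TZVP. Now the shifts, one level at a time. In electronic energy in the gas phase, the change from B3LYP-D3(BJ)/def2-SVP to M06-2X/6-311+G(d,p)//B3LYP-D3(BJ)/def2-SVP raises the barrier, counted from the separated molecules, by 1.2 kcal/mol. Next, in electronic energy in the gas phase, the change from B3LYP-D3(BJ)/def2-SVP to PBE0-D3(BJ)/def2-SVP//B3LYP-D3(BJ)/def2-SVP lowers the barrier, counted from the separated molecules, by 3.3 kcal/mol. Then, in electronic energy in the gas phase, the change from B3LYP-D3(BJ)/def2-SVP to ωB97X-D/6-311+G(d,p)//B3LYP-D3(BJ)/def2-SVP raises the barrier, counted from the separated molecules, by 3.5 kcal/mol.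

What does a continuum solvent do to the number? The barrier, counted from the separated molecules, moves by 0.6 kcal/mol on the way from the gas phase into a conductor-like polarizable continuum model of acetonitrile, at B3LYP-D3(BJ)/def2-SVP, in electronic energy: the two values count as about the same. With the second model of that solvent, the barrier, counted from the separated molecules, rises by 2.0 kcal/mol on the way from the gas phase into the SMD (solvation model based on density) continuum model of acetonitrile, at B3LYP-D3(BJ)/def2-SVP, in electronic energy. Turning to the other solvent, the barrier, counted from the separated molecules, moves by 0.4 kcal/mol on the way from the gas phase into a conductor-like polarizable continuum model of toluene, at B3LYP-D3(BJ)/def2-SVP, in electronic energy: the two values count as about the same. With its second model, the barrier, counted from the separated molecules, rises by 2.6 kcal/mol on the way from the gas phase into the SMD (solvation model based on density) continuum model of toluene, at B3LYP-D3(BJ)/def2-SVP, in electronic energy.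

Where does the step lead? The step ends with a reaction energy that comes to -99.6 kcal/mol between the minima at the two ends of the path, in electronic energy at ωB97M-V/def2-TZVP//B3LYP-D3(BJ)/def2-SVP in the gas phase. It also carries a reaction energy that comes to -96.9 kcal/mol between the minima at the two ends of the path, in electronic energy at B3LYP-D3(BJ)/def2-SVP in the gas phase.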